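What sits on the reacting atoms in `Br/[CH:1]=[CH:5]/[CH:8]=[CH2:6].COC(=O)[C:2](CO)=[CH2:7]>>COC(=O)[C@@:2]1(CO)[CH2:6][CH:8]=[CH:5][C@@H:1](Br)[CH2:7]1`? C1 carries bromine. C2 carries an ester group and a hydroxymethyl group. C6 and C7 are bare methylene ends.

The step drawn here, read from left to right, is a Diels-Alder reaction.

Which bonds must change? C6-C2 and C1-C7 form. C8-C5 rises to a double bond. C6-C8 drops to a single bond, C5-C1 drops to a single bond and C2-C7 drops to a single bond. The product holds a six-membered ring.

What would one expect from the structures alone? The forecaster reasoned that the ester group on C2 should lower the acceptor orbital of the alkene. The forecaster argued that the quaternary centre at C2 and the bromine at C1 should work against an easy reaction. The barrier was expected to stand above that of an unhindered acrylate with plain butadiene. The forecaster reasoned that turning two pi bonds into two sigma bonds and a ring should release a great deal of energy. The forecaster judged that the quaternary centre and the allylic bromine should take a little of it back, so the release should be smaller than for the parent cycloaddition.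

A barrier means nothing until its terms are fixed: the setting, unless another is named: electronic energy, ωB97M-V/def2-TZVP//B3LYP-D3(BJ)/def2-SVP, the gas phase, with a barrier measured from the separated molecules. How high is the saddle point, then? The calculation finds a barrier of 18.4 kcal/mol in electronic energy above the separated molecules at ωB97M-V/def2-TZVP//B3LYP-D3(BJ)/def2-SVP in the gas phase. Concerning the saddle point, the blind forecast of 19.5 kcal/mol for the barrier in electronic energy above the separated molecules at ωB97M-V/def2-TZVP//B3LYP-D3(BJ)/def2-SVP in the gas phase lies 1.1 kcal/mol over the calculated value and counts as a hit.

Is the bare electronic energy enough? Adding the zero-point term brings a barrier of 20.0 kcal/mol in electronic energy with zero-point energy above the separated molecules at ωB97M-V/def2-TZVP//B3LYP-D3(BJ)/def2-SVP in the gas phase. The enthalpy of activation is the enthalpy of the saddle point minus that of the starting molecules, with zero-point and thermal energy counted in. For this step the computed value is a barrier of 19.2 kcal/mol in enthalpy above the separated molecules at ωB97M-V/def2-TZVP//B3LYP-D3(BJ)/def2-SVP in the gas phase. What does free energy say of the same saddle point? The harmonic treatment yields a barrier of 33.9 kcal/mol in free energy (harmonic, 1 atm) above the separated molecules at ωB97M-V/def2-TZVP//B3LYP-D3(BJ)/def2-SVP in the gas phase. How much hangs on the low modes? Their treatment after Grimme gives a barrier of 34.4 kcal/mol in free energy (low modes after Grimme, 1 atm) above the separated molecules at ωB97M-V/def2-TZVP//B3LYP-D3(BJ)/def2-SVP in the gas phase. And the standard state? The other one brings a barrier of 32.0 kcal/mol in free energy (harmonic, 1 M) above the separated molecules at ωB97M-V/def2-TZVP//B3LYP-D3(BJ)/def2-SVP in the gas phase and a barrier of 32.5 kcal/mol in free energy (low modes after Grimme, 1 M) above the separated molecules at ωB97M-V/def2-TZVP//B3LYP-D3(BJ)/def2-SVP in the gas phase.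

From where should the count start? The two partners also form a complex, a minimum at the reactant end of the path. Seen from that minimum, the step has a barrier of 21.0 kcal/mol in electronic energy above the complex of the two partners at ωB97M-V/def2-TZVP//B3LYP-D3(BJ)/def2-SVP in the gas phase. From the same minimum comes a barrier of 23.8 kcal/mol in free energy (low modes after Grimme, 1 atm) above the complex of the two partners at ωB97M-V/def2-TZVP//B3LYP-D3(BJ)/def2-SVP in the gas phase. How far apart do the two zeros lie? Counted from the complex of the two partners the barrier in electronic energy at B3LYP-D3(BJ)/def2-SVP in the gas phase is 5.5 kcal/mol higher than counted from the separated molecules. One caution: in a basis of this size each partner borrows the other's basis functions once the two are close, which lowers the complex and the transition state by a few kcal/mol against the separated molecules (basis-set superposition).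

Where does the step lead? The path closes with a reaction energy that comes to -43.4 kcal/mol in electronic energy between the minima at the two ends of the path at ωB97M-V/def2-TZVP//B3LYP-D3(BJ)/def2-SVP in the gas phase. The path also shows a reaction energy that comes to -40.3 kcal/mol in electronic energy between the minima at the two ends of the path at B3LYP-D3(BJ)/def2-SVP in the gas phase. The two sides show a reaction energy that comes to -48.6 kcal/mol in electronic energy between the separate, relaxed molecules of the two sides at ωB97M-V/def2-TZVP//B3LYP-D3(BJ)/def2-SVP in the gas phase. The blind forecast of -37.0 kcal/mol for the reaction energy in electronic energy between the separate, relaxed molecules of the two sides at ωB97M-V/def2-TZVP//B3LYP-D3(BJ)/def2-SVP in the gas phase lies 11.6 kcal/mol over the calculated value.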